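Which bonds have to be made, and which change their order, in `C[C:4]#[N+:7][N-:6][C:9](c1ccncc1)=[O:2]>>C[c:4]1[n:7][n:6][c:9](-c2ccncc2)[o:2]1`?

As drawn, from left to right, this step is a ring closure of an N-acyl nitrile imine to a 1,3,4-oxadiazole.

One bond forms: C4-O2. The two atoms of this bond are unconnected in the reactant, and both lie in the same molecule. The list of broken bonds is empty, and every atom of the reactant stays in the product.

Which bonds change their order as drawn? There are three of them. C9-O2 is a double bond in the reactant and drops to a single bond. N6-C9 is a single bond in the reactant and rises to a double bond. C4-N7 is a triple bond in the reactant and drops to a double bond.

What is the reactant? Its reacting atoms make up an open chain of five, running C4, N7, N6, C9, O2. N7 carries a formal positive charge and N6 a formal negative charge, and the molecule as a whole is neutral. N7 and N6 are bonded to each other, and neither bears a hydrogen or any other group.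

What sits at the two ends of this chain? C4 bears a methyl group beside its triple bond to N7. O2 is the carbonyl oxygen and bears nothing beyond C9. C9, the carbonyl carbon, bears a pyridine ring, attached through the ring carbon opposite the ring nitrogen.

What is new in the product? A five-membered ring, closed through O2, with C4 and C9 as the two carbons bonded to that oxygen. C4 keeps its methyl group, C9 keeps its pyridine ring, and the formal charges on N7 and N6 are gone.

B3LYP-D3(BJ)/def2-SVP for energies, geometries and harmonic frequencies alike, an ideal gas at 298.15 K and 1 atm; in this class one molecule passes through the saddle point, and barriers count from the reactant at its lowest located minimum.

A Gibbs free energy of activation adds to the electronic barrier the changes in zero-point energy, thermal enthalpy and, times minus the temperature, entropy.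

A correction of +0.4 kcal/mol leads from 7.1 kcal/mol in electronic energy to 7.5 kcal/mol in free energy.

By itself the entropy term is +1.4 kcal/mol: on one molecule's way to the saddle point, translation and nearly all rotation stay as they were.

97 reactions of the class are counted: their median correction is +0.8 kcal/mol, and four of five run from +0.4 kcal/mol to +1.4 kcal/mol; here it lies at the lower end of that range.

Adding 0.8 kcal/mol to the electronic barrier of each of these reactions gave the one in free energy to within 0.6 kcal/mol in at least four cases in five: the margin to keep.

7.1 kcal/mol plus 0.8 kcal/mol makes 7.9 kcal/mol; computed: 7.5 kcal/mol; the gap, 0.4 kcal/mol, lies inside the margin.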